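`c1ccc([NH2+:8][BH3-:4])cc1.C[C:3](C(F)(F)F)=[O:1]`

A phenyl ring sits on N8 of the amine borane `c1ccc([NH2+:8][BH3-:4])cc1`, and a methyl group and a trifluoromethyl group sit on the carbonyl carbon C3 of the ketone `C[C:3](C(F)(F)F)=[O:1]`. The reaction as drawn is `c1ccc([NH2+:8][BH3-:4])cc1.C[C:3](C(F)(F)F)=[O:1]>>c1ccc([NH:8][BH2:4])cc1.C[C@H:3](C(F)(F)F)[OH:1]`. As drawn, from left to right, this step is a transfer of two hydrogens from an amine borane to a carbonyl group.

Around N8 the drawing shows four bonds: to the ring, to B4, to H8 and to a second hydrogen. N8 carries a formal plus charge. B4 carries the formal minus charge and three hydrogens, and H4 is the one of the three that reacts. C3 carries no hydrogen: its neighbours are the methyl carbon, the trifluoromethyl carbon and O1, which is joined to it by a double bond. O1 has no other partner. The phenyl ring and the trifluoromethyl group keep all their bonds in this step.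

H8 passes from N8 to O1: the H8-N8 bond breaks and H8-O1 forms. H4 passes from B4 to C3: the B4-H4 bond breaks and H4-C3 forms. C3-O1 drops to a single bond. The carbonyl group thus becomes the alcohol `C[C@@H:3]([OH:1])C(F)(F)F`, with C3 drawn as one of its two mirror-image forms. The amine borane becomes `[BH2:4][NH:8]c1ccccc1`, in which N8 bears one hydrogen, B4 bears two, and the formal charges are gone. B4-N8 is drawn as a single bond on both sides of the reaction.

Geometries from B3LYP-D3(BJ)/def2-SVP; on them electronic energies in the gas phase, barriers from the complex of the two partners. A complex of the two molecules lies 13.8 kcal/mol below them at B3LYP-D3(BJ)/def2-SVP, and the saddle point 7.4 kcal/mol below them: counted from the separated molecules the barrier would be negative, so the barriers here count from the complex. Keep basis-set superposition in mind: with a double-zeta basis, partners that sit close use each other's basis functions, so the complex and the saddle point both come out a few kcal/mol too low relative to the separated molecules.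

This step's barrier is 6.4 kcal/mol at B3LYP-D3(BJ)/def2-SVP and 8.0 kcal/mol at B3LYP-D3(BJ)/def2-TZVP: it moves by +1.6 kcal/mol. In its class, 155 steps computed alike, the same change comes to +1.4 kcal/mol in the median and to between +0.7 kcal/mol and +1.9 kcal/mol in eight of ten: this step lies inside that span. The barrier at B3LYP-D3(BJ)/def2-SVP with the class's median added came within 0.7 kcal/mol of the barrier at B3LYP-D3(BJ)/def2-TZVP in eight of ten or more of these steps: allow for as much on a next step of the class. For this step too the sum came within the allowance: 7.8 kcal/mol, 0.2 kcal/mol from its barrier at B3LYP-D3(BJ)/def2-TZVP; taken as it is, the barrier at B3LYP-D3(BJ)/def2-SVP misses that at B3LYP-D3(BJ)/def2-TZVP by 1.6 kcal/mol; this step is one of the 155 steps counted.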